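Read the drawing before believing anything about it: `C=C/[CH:8]=[N+:3](/C)[CH2-:5].CS[C:2]#[CH:1]>>C=C[C@@H:8]1[N:3](C)[CH2:5][CH:1]=[C:2]1SC`. C8 carries a vinyl group and one hydrogen, and a double bond joins it to N3. N3 holds the formal positive charge and a methyl group, and it is also bonded to C5, a methylene end with the formal negative charge. On the alkyne, C2 carries the methylthio group and C1 carries one hydrogen. So the two carbon atoms flanking N3 are the ones that take new partners: C8 bonds to C2 and C5 bonds to C1. The product holds a ring of five atoms, with the vinyl group and the methylthio group on neighbouring ring carbons. C8-N3 drops to a single bond, and C2-C1, a triple bond on the left, is a double bond on the right.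

The step drawn here, read from left to right, is a 1,3-dipolar cycloaddition of an azomethine ylide to an alkyne.

Energies and timing lie beyond the drawing, and the terms come next. The level is B3LYP-D3(BJ)/def2-SVP in the gas phase, the energies are given in electronic energy and a barrier is counted from the complex of the two partners, unless something else is named. By bond order is meant the Wiberg bond order in the IAO basis, by charge the IAO charge.

Start with the two pairs of carbon atoms that must meet, C8 with C2 and C5 with C1. How far apart are they at the opening of the stretch? The point at 2% of the stretch of the path in which the bonds change has an electronic energy at B3LYP-D3(BJ)/def2-SVP in the gas phase of 1.5 kcal/mol above the complex of the two partners, with 2.88 Å for C8-C2 (bond order 0.06), 2.67 Å for C5-C1 (0.10).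

Where on this stretch does the transition state lie? The transition state is reached at 19% of the stretch of the path in which the bonds change. How high is it? The calculation gives a barrier of 2.7 kcal/mol at B3LYP-D3(BJ)/def2-SVP in the gas phase, in electronic energy, above the complex of the two partners; beside it stands a barrier of 3.8 kcal/mol at ωB97M-V/def2-TZVP//B3LYP-D3(BJ)/def2-SVP in the gas phase, in electronic energy, above the complex of the two partners. How far have the two forming bonds come at that saddle point? At the transition state the two forming bonds stand, on average, at 16% of their change in bond order; under 40% counts as early and over 60% as late, so it is early; the per cent of the stretch measures something else, the place on the way.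

Do C5-C1 and C8-C2 change together, or one after the other? Along the path C5-C1 changes before C8-C2. Where exactly does each bond pass the midpoint of its change? C5-C1 is half changed at 36% of the stretch of the path in which the bonds change, and C8-C2 is half changed at 63% of that stretch. The path runs in one stage.

C8 and C2 are the atoms that bear the vinyl and the methylthio groups. What distances do C5-C1 and C8-C2 reach toward the close of the stretch? The point at 99% of the stretch of the path in which the bonds change has an electronic energy at B3LYP-D3(BJ)/def2-SVP in the gas phase of 56.1 kcal/mol below the complex of the two partners, with 1.63 Å for C8-C2 (bond order 0.90), 1.54 Å for C5-C1 (0.99). The point at 99% of that stretch is not the path's end: its energy stands 17.0 kcal/mol above the minimum at the product end of the path. The calculation finds a -73.1 kcal/mol reaction energy at B3LYP-D3(BJ)/def2-SVP in the gas phase, in electronic energy, between the minima at the two ends of the path.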